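`C[N:6]=[N+:1]=[N-:4].C/[CH:7]=[CH:2]/C>>C[N:6]1[N:1]=[N:4][C@@H:2](C)[C@@H:7]1C`

`C[N:6]=[N+:1]=[N-:4].C/[CH:7]=[CH:2]/[N+](=O)[O-]>>C[N:6]1[N:1]=[N:4][C@@H:2]([N+](=O)[O-])[C@@H:7]1C`

The two reactions shown share their class: either one, taken from left to right as drawn, is a 1,3-dipolar cycloaddition of an azide to an alkene.

The azide on the left-hand side, `C[N:6]=[N+:1]=[N-:4]`, is the same in the methyl member and the nitro member, and in each it stands beside an alkene with its double bond between C7 and C2. In the methyl member that alkene is `C/[CH:7]=[CH:2]/C`, in the nitro member `C/[CH:7]=[CH:2]/[N+](=O)[O-]`. The right-hand side of each reaction holds one molecule, `C[N:6]1[N:1]=[N:4][C@@H:2](C)[C@@H:7]1C` for the methyl member and `C[N:6]1[N:1]=[N:4][C@@H:2]([N+](=O)[O-])[C@@H:7]1C` for the nitro member: a ring of five atoms, running N6, N1, N4, C2, C7. The right-hand side has two bonds that the left-hand side lacks, N6-C7 and N4-C2. No link between two atoms is lost outright. N6-N1 drops to a single bond, C7-C2 drops to a single bond, and the formal charges on N1 and N4 are gone. The one group that is changed stands on C2, an atom whose bonds change: a methyl group in the methyl member, a nitro group in the nitro member. On the left-hand side it sits on the alkene carbon C2; on the right-hand side it sits on the ring carbon C2, which is bonded to N4 and C7.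

At neither level is a structure relaxed again: reactants and products stand as optimised at B3LYP-D3(BJ)/def2-SVP; lower means more negative or less positive, and a lower member is named only where the two differ by more than 1.0 kcal/mol; right-hand side less left-hand side, taken between the separate, relaxed molecules of the two sides: that is either member's reaction energy; only the level changes; the reaction energies stay electronic and in the gas phase.

The methyl member has a reaction energy of -29.6 kcal/mol at B3LYP-D3(BJ)/def2-SVP, the nitro member one of -26.3 kcal/mol; the two differ by 3.3 kcal/mol, with the methyl member the lower.

The methyl member's reaction energy at B3LYP-D3(BJ)/def2-TZVP amounts to -23.4 kcal/mol, the nitro member's to -19.5 kcal/mol; the difference comes to 3.9 kcal/mol, and the lower value belongs to the methyl member.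

The difference, the nitro member's reaction energy less the methyl member's, is itself a reaction energy: that of a formal exchange, the nitro member's reaction run forwards and the methyl member's run backwards.

Between B3LYP-D3(BJ)/def2-SVP and B3LYP-D3(BJ)/def2-TZVP the shifts in reaction energy are +6.2 kcal/mol for the methyl member, +6.8 kcal/mol for the nitro member; that takes the difference from +3.3 kcal/mol to +3.9 kcal/mol: a change of 0.6 kcal/mol.

The count for this class covers 837 pairs built from 758 reactions: a reaction energy shifts by 6.8 kcal/mol in the median, a difference by 0.5 kcal/mol (sizes only); eight in ten differences change by 1.0 kcal/mol at most; of 574 pairs with a lower member at B3LYP-D3(BJ)/def2-SVP, that member is still the lower at B3LYP-D3(BJ)/def2-TZVP in 490, the other one in 1, and the call is too close in 83; the pairs counted for the class include this pair.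

If a further pair from the class is to be judged, take the difference at B3LYP-D3(BJ)/def2-TZVP to be its value at B3LYP-D3(BJ)/def2-SVP: within 1.0 kcal/mol of that value eight times out of ten; the ranking is kept in 490 of 574 ranked pairs; a difference changes by 0.5 kcal/mol in the median, a reaction energy on its own shifts by 6.8 kcal/mol: at least twice as much; the 1.0 kcal/mol reflects how the differences scatter, not how accurate either level is.

This pair: a change of 0.6 kcal/mol in the difference, within the 1.0 kcal/mol that covers eight pairs in ten; and the methyl member keeps the lower reaction energy from B3LYP-D3(BJ)/def2-SVP to B3LYP-D3(BJ)/def2-TZVP.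

How often such an estimate holds was counted on some computed cases of the class; for further cases it may hold less often.

With the geometries unchanged, a better level, ωB97M-V/def2-TZVP, gives reaction energies of -33.2 kcal/mol for the methyl member and -29.2 kcal/mol for the nitro member.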